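A: Start with the drawing, `C[CH:3]([NH2:7])[NH:2][NH:4]O`. C3 carries a methyl group, the amino nitrogen N7 and the hydrazine nitrogen N2. N2 is bonded to N4, and N4 bears a hydroxyl group and the hydrogen H4.

B: And the products?

A: `C[CH-:3]/[NH+:2]=[N:4]\O` and ammonia, `[NH3:7]`. C3-N7 breaks, N4-H4 breaks and N7-H4 forms. The amino group leaves C3 and takes H4 with it. As drawn, the organic fragment has a negative formal charge on C3, a positive one on N2, and a double bond between N2 and N4.

B: What would someone say who had only the drawings?

A: The forecaster reasoned that splitting off ammonia to leave a charge-separated fragment should cost a great deal of energy without a medium around it. It concluded that the transition state should therefore come late and look like the dipolar fragment with ammonia on its way out.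

B: And the sequence of the bond changes?

A: The forecaster expected C3-N7 to stretch ahead of the hydrogen transfer. It argued that N7 would become basic enough to take H4 only while it leaves, and that H4 would turn acidic only as N2 starts to donate toward N4, which mistakes the direction: it is donation toward C3 that would make H4 more acidic. The forecaster pictured a path in two stages, a stretching of the carbon-nitrogen bond and then the jump of the hydrogen. The barrier was expected to exceed that of ordinary cyclic hydrogen transfers, which the forecaster thought would come from the charge separation and the tight cyclic arrangement.

B: Then walk the path. Conventions, please.

A: Throughout, the level is B3LYP-D3(BJ)/def2-SVP in the gas phase and the energies are given in electronic energy, unless something else is named; a barrier is counted from the minimum at the reactant end of the path. Also, bond orders are Wiberg bond orders in the IAO basis and charges are IAO charges.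

B: Where do H4 and N7 stand at the start of the stretch?

A: Look at the three changing bonds there: at 1% of the stretch of the path in which the bonds change the electronic energy at B3LYP-D3(BJ)/def2-SVP in the gas phase is 7.5 kcal/mol above the minimum at the reactant end of the path, with N7-H4 at 1.85 Å (bond order 0.09), C3-N7 at 1.56 Å (0.96), N4-H4 at 1.03 Å (0.82).

B: How do the two bonds to H4 behave relative to each other?

A: Along the path N7-H4 and N4-H4 change together.

B: And the carbon-nitrogen bond against the hydrogen transfer?

A: As to the sequence, the blind forecast that C3-N7 would change before N4-H4 along the path stays open: the calculation does not settle it.

B: Does the path have two parts?

A: The forecast that the path would run in two stages does not hold: the path runs in one stage.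

B: Where is the top?

A: In the calculation the transition state comes at 53% of the stretch of the path in which the bonds change. On its position, the blind forecast that the transition state would be late holds: judged by how far the bond changes have come, the transition state is late.

B: How high is it?

A: The climb comes out as a 52.0 kcal/mol barrier in electronic energy above the minimum at the reactant end of the path at B3LYP-D3(BJ)/def2-SVP in the gas phase. A single point on the same geometry yields a 55.3 kcal/mol barrier in electronic energy above the minimum at the reactant end of the path at ωB97M-V/def2-TZVP//B3LYP-D3(BJ)/def2-SVP in the gas phase.

B: Against the estimate?

A: For the height, the blind forecast of 42.0 kcal/mol for the barrier in electronic energy above the minimum at the reactant end of the path at B3LYP-D3(BJ)/def2-SVP in the gas phase was 10.0 kcal/mol too low.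

B: Show me the ammonia beyond the top, with its distance to C3 and what remains between N4 and H4.

A: On the product side, at 74% of the stretch of the path in which the bonds change the electronic energy at B3LYP-D3(BJ)/def2-SVP in the gas phase is 47.5 kcal/mol above the minimum at the reactant end of the path, with N7-H4 at 1.06 Å (bond order 0.81), C3-N7 at 2.16 Å (0.21), N4-H4 at 1.85 Å (0.12).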